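The drawing `C[C:1]#[N+:5][CH2-:3].C/[N:2]=[CH:6]/CCC#N>>C[C:1]1=[N:5][CH2:3][N:2](C)[C@H:6]1CCC#N` puts a methyl group on C1 of one molecule and a methyl group on N2 of the other, and C6, next to N2, bears one hydrogen and a two-carbon chain ending in a cyano group. The step drawn here, read from left to right, is a 1,3-dipolar cycloaddition of a nitrile ylide to an imine.

The ylide `[CH2-:3][N+:5]#[C:1]C` is a short open chain: C1 is triply bonded to N5, N5 bears a formal positive charge, and the methylene end C3 bears a formal negative charge. The imine `C/[N:2]=[CH:6]/CCC#N` is neutral, with its double bond between N2 and C6. Its two ends meet the two ends of the ylide, and one molecule results, `C[C:1]1=[N:5][CH2:3][N:2](C)[C@H:6]1CCC#N`, with no formal charges. That product contains one five-membered ring with two nitrogens in it. Two bonds are new on the product side. C1-C6 forms between the methyl-bearing carbon of the ylide and the chain-bearing carbon of the imine. C3-N2 forms between the methylene end and the imine nitrogen. C6-N2 drops to a single bond. The triple bond of the ylide stands as a double bond in the product. Nothing splits off: every atom of both molecules is still there. C6 is a stereocentre in the product, drawn with one definite configuration.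

Throughout this class two molecules become one; the two reaction energies told here are taken between the separate, relaxed molecules of the two sides, as the product side's energy less the reactant side's; geometries, harmonic frequencies and energies are all computed at B3LYP-D3(BJ)/def2-SVP in the gas phase; free energies are for ideal gases at 298.15 K, each species at 1 atm. The electronic reaction energy of this step, -63.2 kcal/mol, becomes -43.5 kcal/mol in free energy: the correction amounts to +19.7 kcal/mol. By itself the entropy term is +15.4 kcal/mol: of two molecules' translation and rotation only one molecule's is left in the product; the remaining +4.3 kcal/mol of the correction comes from zero-point energy and thermal enthalpy. Whatever the class, over 22,021 computed steps in which two molecules become one, the largest with 28 non-hydrogen atoms, the median of the corrections is +18.1 kcal/mol and four in five fall between +16.1 kcal/mol and +19.7 kcal/mol; where no class is known, add 18.1 kcal/mol to the electronic reaction energy and keep a margin of 2.0 kcal/mol. That margin comes from the classes counted, most of them cycloadditions, and does not hold for every class: many steps that join two molecules add only about 15 kcal/mol. In this one class 45 steps are counted: median correction +19.3 kcal/mol, four fifths of them between +18.7 kcal/mol and +20.1 kcal/mol; this step lies inside that range. To estimate the reaction energy in free energy of a further step of this class, add 19.3 kcal/mol to its electronic reaction energy and allow 0.8 kcal/mol, as far as that range reaches from the median; such a margin covers the correction alone and says nothing of how accurate either reaction energy is. On this step, by the count of molecules alone, -63.2 kcal/mol plus 18.1 kcal/mol gives -45.1 kcal/mol, 1.6 kcal/mol from the computed -43.5 kcal/mol: inside the count's margin of 2.0 kcal/mol. With the class known, -63.2 kcal/mol plus 19.3 kcal/mol comes to -43.9 kcal/mol, which leaves 0.4 kcal/mol to the computed -43.5 kcal/mol, inside the class's margin of 0.8 kcal/mol; on this step the class's rule is the closer of the two.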